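A tetrazole ring with its own phenyl ring sits on the pyrimidine next to the moving bond, and a chlorophenyl ring lies at the other end of that bond. `CN(CC(=O)O)c1nc[c:8](-[c:7]2nnnn2-c2ccccc2)[c:3](-[c:4]2[cH:5]ccc[c:6]2[Cl:1])[n:9]1` The moving part is C3-C4, which joins the pyrimidine through C3 to the chlorophenyl ring through C4. A methylamino group carrying an acetic acid tail stands on the pyrimidine carbon between the two ring nitrogens, away from this bond. The motion is a rotation about the bond that joins two aromatic rings, through the plane. Of the four atoms beside the axis, C6 bears a chlorine, C5 bears a hydrogen, C8 bears an aryl ring and N9 is bare. At the transition state C8 faces C5 and N9 faces C6. Only this passage was computed, not the one that brings C8 past C6. A forecast from the drawing alone came first, and the calculation followed it. The source of both energies and geometries is a neural network potential named OrbMol v2.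

The forecaster began with the edge where the chlorine met N9: the ring nitrogen carried no hydrogen, which left the chlorine room, yet the electron-rich surface of the chlorine faced the nitrogen lone pair, and that contact was judged moderately repulsive. At the other edge, H5 had to press against the tetrazole, which was taken to stand roughly perpendicular to the pyrimidine and to offer its face and C7 rather than an edge. The forecaster judged this the costlier contact, though tilting of the tetrazole and outward splaying of the bonds at C3, C4 and C8 were thought to relieve part of it. The twisted minimum was credited with a little extra stability from the chlorophenyl ring stacking face to face against the tetrazole, which added to the barrier and pushed the rings toward a fairly large twist. Conjugation with the electron-rich aminopyrimidine was held to resist a fully perpendicular arrangement. The amino group and the acid tail were dismissed as remote. From these contacts the forecaster settled on a figure for the twist and a figure for the barrier.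

The calculation opens with the geometry. At the transition state the angle between the two ring planes comes to 9°; it is about 50° before the turn and about 55° after the turn. On the twist at the start the forecaster offered 60°, which is about 10° too wide. The torsion C8-C3-C4-C6 measures 171° in the transition state. The contacts at the two edges come next. Where C8 passes C5, the nearest approach is C7···H5 at 2.15 Å. On the edge where N9 faces C6, the closest contact at the saddle point is N9···Cl1 at 2.86 Å. The moving bond and the angle at C4 complete the picture. C3-C4 passes from 1.49 Å through 1.50 Å in the transition state to 1.49 Å. The angle C3-C4-C6 reads 125° in the transition state, against 123° before the turn and 124° after the turn. The potential was trained to match ωB97M-V with def2-TZVPD. The energies come from the same stationary points. Energies are gas-phase electronic energy, counted from the first minimum, if nothing else is said. The calculation finds a barrier of 14.4 kcal/mol in electronic energy. A single initial conformer lies behind the barrier. For the barrier in electronic energy the forecast was 10.0 kcal/mol, 4.4 kcal/mol too low. The same passage also has a barrier of 14.7 kcal/mol in free energy at 298 K, Grimme's treatment of low modes. The end lies at 0.7 kcal/mol in electronic energy against the start, which counts as level. In free energy at 298 K the end lies at 0.5 kcal/mol against the start.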